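Trimethylsilyl member: `O=[C:3]=[CH2:1].C[Si](C)(C)[C:8](C)=[C:6]=O>>C[Si](C)(C)[C:8]1(C)[C:3](=O)[CH2:1][C:6]1=O`. Isopropyl member: `O=[C:3]=[CH2:1].CC(C)[C:8](C)=[C:6]=O>>CC(C)[C:8]1(C)[C:3](=O)[CH2:1][C:6]1=O`. One class holds both reactions shown: taken from left to right as drawn, either one is a [2+2] cycloaddition of two ketenes to a cyclobutane-1,3-dione.

One swap separates the two: the trimethylsilyl group of the trimethylsilyl member is an isopropyl group in the isopropyl member. The left-hand side of each reaction holds two separate ketenes. One is the parent ketene `[CH2:1]=[C:3]=O`, shared by both members, with the methylene carbon C1 double-bonded to the carbonyl carbon C3. The other is `C[C:8](=[C:6]=O)[Si](C)(C)C` in the trimethylsilyl member and `C[C:8](=[C:6]=O)C(C)C` in the isopropyl member, with C8 double-bonded to the carbonyl carbon C6. The right-hand side holds one molecule, `C[C:8]1([Si](C)(C)C)[C:3](=O)[CH2:1][C:6]1=O` in the trimethylsilyl member and `CC(C)[C:8]1(C)[C:3](=O)[CH2:1][C:6]1=O` in the isopropyl member. Its four-membered ring runs C1, C3, C8, C6 and back to C1, with a carbonyl oxygen on C3 and on C6. Two bonds are new on the right-hand side: C1-C6 forms and C3-C8 forms. The two ketene double bonds are gone: C1-C3 drops to a single bond and C8-C6 drops to a single bond. The varied group sits on C8 on each side. On the left-hand side C8 is a ketene carbon; on the right-hand side it is a ring carbon bonded to C3 and C6. C8 is itself one of the atoms whose bonds change.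

Lower means more negative or less positive, and a lower member is named only where the two differ by more than 1.0 kcal/mol; the structures of reactants and products were optimised once, in the gas phase, and both media use them; either member's reaction energy is a difference between the separate, relaxed molecules of the two sides: right-hand side less left-hand side; only the medium changes; the reaction energies stay electronic and at B3LYP-D3(BJ)/def2-SVP. Taken in the gas phase, the reaction energy is -26.6 kcal/mol in the trimethylsilyl member's case and -29.5 kcal/mol in the isopropyl member's; the isopropyl member's reaction energy is the lower of the two, by 2.9 kcal/mol. In a conductor-like polarizable continuum model of toluene, -27.9 kcal/mol is computed as the reaction energy of the trimethylsilyl member, -30.7 kcal/mol as that of the isopropyl member, so that the isopropyl member lies 2.8 kcal/mol lower. On paper, the isopropyl member's reaction forwards and the trimethylsilyl member's backwards add up to an exchange, whose energy is the isopropyl member's reaction energy less the trimethylsilyl member's. From the gas phase to the conductor-like model of toluene, -1.3 kcal/mol is the shift of the trimethylsilyl member's reaction energy and -1.2 kcal/mol that of the isopropyl member's; the difference reads -2.9 kcal/mol in the gas phase and -2.8 kcal/mol in the conductor-like model of toluene and so changes by 0.1 kcal/mol. For 31 counted pairs from 32 reactions of the class, a pair's difference changes by a median of 0.1 kcal/mol, against 1.3 kcal/mol for a reaction energy alone, both as sizes; in eight pairs out of ten the change is 0.2 kcal/mol or less; of 25 pairs with a lower member in the gas phase, that member is still the lower in the conductor-like model of toluene in 24, the other one in none, and the call is too close in 1; this pair was itself counted for the class. In the case of one more pair from this class, take the difference as it stands in the gas phase and use that value in the conductor-like model of toluene: eight pairs out of ten stay within 0.2 kcal/mol; the ranking is kept in 24 of 25 ranked pairs; one reaction energy alone shifts by 1.3 kcal/mol in the median, at least double the 0.1 kcal/mol of a difference; what is measured is the change of medium, not the error of the continuum model. This pair's own difference changes by 0.1 kcal/mol between the two settings, within the rule's 0.2 kcal/mol; in the gas phase as in the conductor-like model of toluene, the lower reaction energy belongs to the isopropyl member.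

How often such an estimate holds was counted on some computed cases of the class; for further cases it may hold less often.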